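Exam question: in `N#C[C:8]([CH:7]=[CH2:3])=[CH2:4].C[C:6](C1CC1)=[S:1]>>C[C@:6]1(C2CC2)[CH2:3][CH:7]=[C:8](C#N)[CH2:4][S:1]1`, which bonds are made and changed, and what is the barrier of this step?

The bonds to be made are C3-C6 and C4-S1, and the double bond C6-S1 drops to a single bond. As drawn, from left to right, this step is a hetero-Diels-Alder reaction of a diene with a thiocarbonyl compound. The diene `N#C[C:8]([CH:7]=[CH2:3])=[CH2:4]` is a chain of four carbons, C3, C7, C8 and C4, with double bonds C3-C7 and C8-C4 and a cyano group on C8. Its end atoms C3 and C4 are methylene groups without substituents, and C7 bears one hydrogen. The thiocarbonyl compound `C[C:6](C1CC1)=[S:1]` carries a methyl group and a cyclopropyl group on C6, and S1 is bonded to C6 alone. In the diene, C3-C7 and C8-C4 each drop to a single bond, and C7-C8 rises to a double bond. New in the product `C[C@:6]1(C2CC2)[CH2:3][CH:7]=[C:8](C#N)[CH2:4][S:1]1` is a ring of six atoms that holds one sulfur. C6 is now a stereocentre bearing the methyl group, the cyclopropyl group, S1 and C3, and S1 is now bonded to two carbons.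

Barriers from the separated molecules, in electronic energy, in the gas phase, on geometries optimised at B3LYP-D3(BJ)/def2-SVP. At B3LYP-D3(BJ)/def2-SVP this step's barrier is 8.1 kcal/mol, at B3LYP-D3(BJ)/def2-TZVP 11.3 kcal/mol: a move by +3.2 kcal/mol. The moves of 148 steps computed alike in its class have the median +3.6 kcal/mol; eight of ten are found in the span from +2.6 kcal/mol to +4.5 kcal/mol: this step lies inside that span. The barrier at B3LYP-D3(BJ)/def2-TZVP of a next step computed alike is estimated by its barrier at B3LYP-D3(BJ)/def2-SVP with the class's median added, give or take 1.0 kcal/mol: among the steps counted the allowance covered eight of ten or more. Taken as it is, this step's barrier at B3LYP-D3(BJ)/def2-SVP misses the one at B3LYP-D3(BJ)/def2-TZVP by 3.2 kcal/mol; the sum comes to 11.7 kcal/mol with the median, 0.4 kcal/mol away: within the allowance. This step does not belong to the 148 steps counted.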